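`c1cc[c:1]([O:7]/[CH:5]=[N:9]/C2OCCO2)cc1>>c1cc[c:1]([N:9](C2OCCO2)[CH:5]=[O:7])cc1`

`Fc1ccccc1/[N:9]=[CH:5]/[O:7][c:1]1ccccc1>>Fc1ccccc1[N:9]([CH:5]=[O:7])[c:1]1ccccc1`

As drawn, from left to right, either reaction is a Chapman rearrangement.

The single change between the two structures is the group on N9. In the 1,3-dioxolan-2-yl member, N9 carries a saturated five-membered ring of three carbons and two oxygens, attached through the ring carbon that stands between the two oxygens. In the 2-fluorophenyl member, N9 carries a benzene ring, and the fluorine sits on the ring carbon next to the one bonded to N9.

The rest of the two starting molecules is identical. Each is an imidate: C5 bears one hydrogen, a double bond to N9 and a single bond to O7, and O7 is bonded to C1 of an unsubstituted phenyl ring.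

In both members C1-N9 forms and C1-O7 breaks. C5-N9 drops to a single bond, and O7-C5 rises to a double bond.

The changed group sits directly on N9, an atom that gains a bond, and it stays attached there in the product. Its fluorine, in the 2-fluorophenyl member, stands three bonds from N9. The ring oxygens of the 1,3-dioxolan-2-yl member stand two bonds from N9.

Each product is a formamide. C5 keeps its hydrogen and now has O7 as its carbonyl oxygen, and N9 holds three groups: C5, the phenyl ring through C1, and the group that differs.

The geometries come from the gas phase for both media; two barriers that lie 1.0 kcal/mol or less apart count as too close to call; the kind of energy and the level stay the same throughout: electronic energy, at B3LYP-D3(BJ)/def2-SVP; both members' barriers are counted from the reactant at its lowest located minimum.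

The barriers in the gas phase are 44.8 kcal/mol for the 1,3-dioxolan-2-yl member and 43.1 kcal/mol for the 2-fluorophenyl member; between the two lies a gap of 1.7 kcal/mol, the 2-fluorophenyl member being the lower.

In a conductor-like polarizable continuum model of acetonitrile one finds a barrier of 42.9 kcal/mol for the 1,3-dioxolan-2-yl member and of 42.5 kcal/mol for the 2-fluorophenyl member, a gap of 0.4 kcal/mol: too close to call.

From the gas phase to the conductor-like model of acetonitrile the 1,3-dioxolan-2-yl member's barrier moves by -1.9 kcal/mol and the 2-fluorophenyl member's by -0.6 kcal/mol; with its sign, as the 2-fluorophenyl member's barrier less the 1,3-dioxolan-2-yl member's, the gap reads -1.7 kcal/mol and then -0.4 kcal/mol: a move of 1.3 kcal/mol.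

Taking the counted pairs of the class together, 178 pairs of 132 reactions, the median size of a barrier's move is 2.1 kcal/mol, that of a gap's move 0.7 kcal/mol; 1.6 kcal/mol or less is the move of eight gaps in ten; 99 of the pairs have a gap that is called in the gas phase: in the conductor-like model of acetonitrile the order is kept in 77 of these, turned round in none and too close to call in 22; this pair is one of those counted.

Should a further pair of this class come up, the gap in the conductor-like model of acetonitrile is usually found within 1.6 kcal/mol of the gap in the gas phase; the barriers themselves move at least twice as far: 2.1 kcal/mol in the median against 0.7 kcal/mol; what is counted is what the change of medium does to a pair's gap, not the error of the continuum model.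

This pair's gap moves by 1.3 kcal/mol, within the allowance of 1.6 kcal/mol; the pair's order, called in the gas phase, comes too close to call in the conductor-like model of acetonitrile.

How often such an estimate holds was counted on some computed cases of the class; for further cases it may hold less often.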